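Student: Which of the two new carbon-carbon bonds gets going first when these molecules meet, and how high is the barrier?

Tutor: Let us begin with the drawing, `C[C:3]#[N+:5][CH2-:1].C[C:6](C)=[CH:8]C(=O)C(F)(F)F>>C[C:3]1=[N:5][CH2:1][C:6](C)(C)[C@@H:8]1C(=O)C(F)(F)F`. The step drawn here, read from left to right, is a 1,3-dipolar cycloaddition of a nitrile ylide to an alkene. Partner A is `[CH2-:1][N+:5]#[C:3]C`, which bears C1, C3 and N5, and partner B is `C[C:6](C)=[CH:8]C(=O)C(F)(F)F`, which bears C6 and C8.

Now read the atoms. In partner A, C1 is a methylene end on N5, and C3 carries a methyl group. In partner B, C6 carries two methyl groups, while C8 carries one hydrogen and a carbonyl group with a trifluoromethyl group on it. Two bonds form, C3-C8 and C1-C6. The double bond C8-C6 drops to a single bond, and the carbon-nitrogen triple bond of partner A appears as a double bond in the product, a five-membered ring.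

That leaves several open questions. Is there an intermediate on the way, or a single event? If it is a single event, does one bond move ahead of the other? Which partner gives electrons, and what does it cost to bend each partner into shape?

On the first of these, along the path the bonds change in one stage. The saddle point on that path has C3-C8 at 2.64 Å and C1-C6 at 2.32 Å at the transition state. How far has each bond come there? By bond order is meant the Wiberg bond order in the IAO basis, by charge the IAO charge, at B3LYP-D3(BJ)/def2-SVP. C3-C8 has covered 12% of the way to its product bond order at the transition state, and C1-C6 has covered 29% of the way to its product bond order. So which one moves first? Along the path C1-C6 changes before C3-C8. The motion across the saddle point tells the same way: the structure has a single imaginary frequency of 275i cm-1, and of the stretching of the two forming bonds in the imaginary mode, C1-C6 makes up 90%.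

Where does this point lie between the two ends? The two forming bonds have made 20% of their change in bond order on average at the transition state, and the saddle point is early.

Which way do the electrons go? Partner A has given up 0.26 e of charge at the transition state, and partner B has taken up 0.26 e of charge at the transition state.

Now for the energies: here the level is ωB97X-D/def2-SVP//B3LYP-D3(BJ)/def2-SVP in the gas phase, energies are told in electronic energy and a barrier is measured from the complex of the two partners, save where something else is named. What does the bending cost? The electronic distortion energy of partner B at B3LYP-D3(BJ)/def2-SVP in the gas phase, 7.1 kcal/mol, is smaller than that of partner A, 10.8 kcal/mol. Once bent, the two partners meet with an electronic interaction energy of -22.7 kcal/mol between the two distorted partners at the transition state at B3LYP-D3(BJ)/def2-SVP in the gas phase.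

How high is the climb, then? The calculation arrives at a barrier that comes to 6.1 kcal/mol above the complex of the two partners, in electronic energy at ωB97X-D/def2-SVP//B3LYP-D3(BJ)/def2-SVP in the gas phase.

And where does the step end? The path closes at the ring, with a reaction energy that comes to -67.0 kcal/mol between the minima at the two ends of the path, in electronic energy at ωB97X-D/def2-SVP//B3LYP-D3(BJ)/def2-SVP in the gas phase.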